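What happens to the bonds in `C[C:1]1=[CH:5][C@H:2](c2ncco2)[O:9]1>>C[C:1](/[CH:5]=[CH:2]/c1ncco1)=[O:9]`, and how high is the barrier of this step?

Start with the bonds, by their labels. O9-C2 breaks, and it is the one bond on the list that is lost. O9-C1 rises to a double bond, C5-C2 rises to a double bond, and C1-C5 drops to a single bond. As drawn, from left to right, this step is a four-electron ring opening of a 2H-oxete.

Now look at what sits at each reacting atom in the reactant. It is a four-membered ring, and going round it you meet C1, C5, C2 and O9, with O9 bonded back to C1. The ring holds one carbon-carbon double bond, between C1 and C5. C1 carries a methyl group as well as its bond to the ring oxygen, and C5 carries a single hydrogen. C2 is the one saturated carbon of the ring and a stereocentre. Its four neighbours are O9, C5, a hydrogen and an oxazole ring, attached through the carbon that stands between the nitrogen and the oxygen of that ring. O9 has two ring neighbours, C1 and C2, and bears nothing else. The methyl group and the oxazole ring carry no labels, and none of their bonds is on the list of changes.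

The product is an open-chain ketone: O9 is now a carbonyl oxygen on C1, and the new C5-C2 double bond, drawn trans, bears the oxazole ring at C2, where the stereocentre of the reactant is gone.

Electronic energies in the gas phase, barriers from the reactant at its lowest located minimum; both levels on geometries from B3LYP-D3(BJ)/def2-SVP. At B3LYP-D3(BJ)/def2-SVP this step's barrier is 19.1 kcal/mol, at ωB97M-V/def2-TZVP 24.3 kcal/mol: a move by +5.2 kcal/mol. Its class, 206 steps computed alike, has a median of +3.3 kcal/mol for that change, with eight of ten from +2.5 kcal/mol to +4.7 kcal/mol: this step lies over the upper end of that span. Add the class's median to a barrier at B3LYP-D3(BJ)/def2-SVP: in eight of ten or more of these steps the sum lay within 1.4 kcal/mol of the barrier at ωB97M-V/def2-TZVP; on a next step of the class allow for as much. Held against this step: the sum, 22.4 kcal/mol, lies 1.9 kcal/mol from the barrier at ωB97M-V/def2-TZVP, 24.3 kcal/mol: outside the allowance.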